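`[NH:7]=[CH2:8].N[C:6](=O)[OH:2]`

Let us start with what you can read off the drawing. The carbonyl carbon C6 carries an amino group, a doubly bonded oxygen and the hydroxyl oxygen O2. In the other molecule, N7 carries one hydrogen and is doubly bonded to C8, a methylene end. The step as drawn is `[NH:7]=[CH2:8].N[C:6](=O)[OH:2]>>N[C:6](=O)[NH:7][CH2:8][OH:2]`.

What has to happen? N7-C6 forms, C8-O2 forms, C6-O2 breaks, and C8-N7 drops to a single bond. Compare the two sides and you will see that O2 keeps its hydrogen and N7 keeps its own. The amino group and the carbonyl oxygen stay on C6. At the transition state the reacting atoms form a ring of four atoms. Take a pencil and trace it: N7 to C6, C6 to O2, O2 to C8, C8 back to N7.

What can you reason from that alone? Someone did try this blind, and I will call that someone the forecaster. The forecaster reasoned that the lone pair on N7 would attack the carbonyl carbon C6. It expected N7-C6 to form ahead of the breaking of C6-O2. The forecaster pictured two stages in turn: an attack by N7, then a migration of O2 onto C8. The forecaster thought a tight four-membered geometry would add to the barrier, and it reasoned that an unactivated carbonyl and a neutral departing oxygen would add to it as well. The forecaster judged the departure of O2 to be the difficult part, so the transition state should be late.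

Keep those lines of thought in mind while we walk along the path. Unless something else is named, an energy here is an electronic energy at B3LYP-D3(BJ)/def2-SVP in the gas phase, and a barrier is counted from the complex of the two partners. By bond order is meant the Wiberg bond order in the IAO basis, by charge the IAO charge. You will follow three bonds throughout: N7-C6, C8-O2 and C6-O2. Where do these atoms stand near the start of the stretch in which the bonds change? At 1% of the stretch of the path in which the bonds change the electronic energy at B3LYP-D3(BJ)/def2-SVP in the gas phase is 27.5 kcal/mol above the complex of the two partners, with N7-C6 at 2.21 Å (bond order 0.10), C8-O2 at 2.72 Å (0.00), C6-O2 at 1.39 Å (0.96).

Now move on to the top of the climb. Where does the transition state lie? The transition state lies at 51% of the stretch of the path in which the bonds change. Look at the same three bonds once more, right beside that spot. At 50% of the stretch of the path in which the bonds change the electronic energy at B3LYP-D3(BJ)/def2-SVP in the gas phase is 63.2 kcal/mol above the complex of the two partners, with N7-C6 at 1.59 Å (bond order 0.70), C8-O2 at 2.18 Å (0.26), C6-O2 at 1.84 Å (0.45). Now you can place the saddle on the stretch. The blind forecast that the transition state would be late does not hold: judged by how far the bond changes have come, the transition state is central. The two bonds being made are worth a separate look. At the transition state, N7-C6 is further along than C8-O2.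

And how high is that top? The calculation gives a barrier in electronic energy above the complex of the two partners at B3LYP-D3(BJ)/def2-SVP in the gas phase that comes to 63.2 kcal/mol. Beside it stands a barrier in electronic energy above the complex of the two partners at ωB97M-V/def2-TZVP//B3LYP-D3(BJ)/def2-SVP in the gas phase that comes to 61.8 kcal/mol. On the size of the climb, the blind forecast of 40.0 kcal/mol for the barrier in electronic energy above the complex of the two partners at B3LYP-D3(BJ)/def2-SVP in the gas phase was 23.2 kcal/mol too low.

Do the bonds change together or one after the other? Along the path N7-C6 changes before C8-O2. Where along the stretch does each of these two reach the middle of its change? N7-C6 reaches half of its change at 38% of the stretch of the path in which the bonds change, and C8-O2 reaches half of its change at 62% of that stretch. Concerning the sequence at C6, the blind forecast that N7-C6 would change before C6-O2 along the path has the numbers leaning in its favour: they put N7-C6 ahead, though not by enough on every measure for a firm call. And the overall form of the path? The forecast that the path would run in two stages does not hold: the path runs in one stage.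

One more place remains to visit: the close of the stretch, with the same three bonds in view. At 100% of the stretch of the path in which the bonds change the electronic energy at B3LYP-D3(BJ)/def2-SVP in the gas phase is 7.1 kcal/mol above the complex of the two partners, with N7-C6 at 1.42 Å (bond order 1.02), C8-O2 at 1.43 Å (0.95), C6-O2 at 2.39 Å (0.02). At 100% of that stretch the path is not yet at its end: the energy there lies 16.7 kcal/mol above the minimum at the product end of the path. The step as a whole comes with a -9.6 kcal/mol reaction energy in electronic energy between the minima at the two ends of the path at B3LYP-D3(BJ)/def2-SVP in the gas phase.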